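I start at the reactant end, with both partners whole and every drawn bond in place. The step as drawn is `C/[CH:4]=[S+:9]/[O-:8].CC(=O)O[C:1]1=[CH:5]CCCC1>>CC(=O)O[C@@:1]12CCCC[C@@H:5]1[C@H:4](C)[S:9][O:8]2`.

I take the left partner. C4 carries a methyl group and one hydrogen. C4 is double-bonded to S9, and S9 is bonded to O8. S9 carries a formal plus charge and O8 a formal minus charge, so this partner is neutral overall. I take the right partner now. It holds a six-membered ring. C1 and C5 are the two ring carbons of the double bond. C1 carries the acetoxy group through that group's oxygen. C5 carries one hydrogen.

As drawn, from left to right, this step is a 1,3-dipolar cycloaddition of a sulfine (a thiocarbonyl oxide) to an alkene. The ring that holds the reacting double bond sits under the dipole's middle atom, and the group on that ring's reacting carbon points away from that atom.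

I read the other side of the arrow. The product carries no formal charges. It holds a five-membered ring fused to the six-membered ring. Going round the new ring, I meet C1, C5, C4, S9 and O8. C4 keeps its methyl group and C1 keeps the acetoxy group. The product has three stereocentres, at C1, C5 and C4.

I count what must change. Two bonds form: C4-C5 and O8-C1. C4-S9 drops to a single bond. C5-C1 drops to a single bond. S9 and O8 stay joined on both sides of the arrow. I commit to that list and turn to the calculation.

For all the numbers that come, the level is B3LYP-D3(BJ)/def2-SVP in the gas phase and the energies are given in electronic energy, unless something else is named; a barrier is counted from the complex of the two partners. Throughout, by bond order is meant the Wiberg bond order in the IAO basis, by charge the IAO charge.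

The atoms to watch are C4, C5, O8 and C1: 3% into the stretch of the path in which the bonds change, the electronic energy at B3LYP-D3(BJ)/def2-SVP in the gas phase stands at 9.2 kcal/mol above the complex of the two partners; C4-C5 is 2.64 Å long (bond order 0.06), O8-C1 is 2.55 Å long (0.05).

Where does the transition state lie? The transition state comes at 41% of the stretch of the path in which the bonds change.

How far have the bond changes come there? Judged by how far the bond changes have come at the transition state, 35% on average (under 40% early, over 60% late), the transition state is early; the per cent of the stretch says where it lies on the way, which is another measure.

How high is the barrier? The calculation finds an 18.9 kcal/mol barrier in electronic energy above the complex of the two partners at B3LYP-D3(BJ)/def2-SVP in the gas phase. Beside it stands a 26.1 kcal/mol barrier in electronic energy above the complex of the two partners at ωB97M-V/def2-TZVP//B3LYP-D3(BJ)/def2-SVP in the gas phase.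

Back to the atoms C4, C5, O8 and C1: 41% into the stretch of the path in which the bonds change, the electronic energy at B3LYP-D3(BJ)/def2-SVP in the gas phase stands at 18.9 kcal/mol above the complex of the two partners; C4-C5 is 2.18 Å long (bond order 0.41), O8-C1 is 2.18 Å long (0.28). The point at 41% of that stretch is not the path's end: its energy stands 57.5 kcal/mol above the minimum at the product end of the path. The step has a reaction energy in electronic energy between the minima at the two ends of the path at B3LYP-D3(BJ)/def2-SVP in the gas phase that comes to -38.6 kcal/mol. The def2-SVP basis is too small for the bonds of oxidised sulfur. With the geometries unchanged, a better level, ωB97M-V/def2-TZVP, gives this step a reaction energy of -35.1 kcal/mol.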